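The ethyl member is `CCC(C)(C)[C:9]#[CH:1].C[BH:4]C>>CCC(C)(C)/[CH:9]=[CH:1]/[B:4](C)C`, and the ethoxy member is `CCOC(C)(C)[C:9]#[CH:1].C[BH:4]C>>CCOC(C)(C)/[CH:9]=[CH:1]/[B:4](C)C`. The two reactions shown share their class: either one, taken from left to right as drawn, is a hydroboration of an alkyne by a free monomeric borane, boron and hydrogen adding to one side over four centres.

Both members have dimethylborane on the left-hand side, in which B4 carries two methyl groups and H4, and beside it a terminal alkyne, whose triple bond joins the end carbon C1 to the inner carbon C9. The right-hand side of each member is one molecule, an alkenylborane. It has two bonds that the left-hand side lacks: C1-B4, which places the dimethylboryl group on the end carbon, and C9-H4, which places the hydrogen on the inner carbon. B4-H4 is gone. C1-C9, drawn triple on the left-hand side, is drawn double on the right-hand side, with B4 and H4 cis across it. The ethyl member and the ethoxy member differ in one group. On both sides C9 is bonded to a carbon bearing two methyl groups, and the third substituent of that carbon is an ethyl group in the ethyl member and an ethoxy group in the ethoxy member. The methylene carbon of the ethyl group and the oxygen of the ethoxy group each stand two bonds from C9. The changed group sits on no atom whose bonds change, but on a neighbour of one, in the same place on each side.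

The same structures, those optimised at B3LYP-D3(BJ)/def2-SVP, are used at both levels; neither the kind of energy nor the medium changes: each number is an electronic reaction energy in the gas phase; for both members the reaction energy is taken between the separate, relaxed molecules of the two sides, right-hand side less left-hand side; lower means further towards the negative; at 1.0 kcal/mol or less apart, two reaction energies are too close to call. Taken at B3LYP-D3(BJ)/def2-SVP, the reaction energy is -53.9 kcal/mol in the ethyl member's case and -55.3 kcal/mol in the ethoxy member's; the ethoxy member's reaction energy is the lower of the two, by 1.4 kcal/mol. The reaction energies at ωB97M-V/def2-TZVP are -50.2 kcal/mol (the ethyl member) and -51.7 kcal/mol (the ethoxy member); the ethoxy member's reaction energy is the lower of the two, by 1.5 kcal/mol. Subtracting the ethyl member's reaction energy from the ethoxy member's gives the energy of a formal exchange: the ethoxy member's reaction forwards, the ethyl member's backwards. Putting ωB97M-V/def2-TZVP in place of B3LYP-D3(BJ)/def2-SVP shifts the ethyl member's reaction energy by +3.7 kcal/mol and the ethoxy member's by +3.6 kcal/mol; that takes the difference from -1.4 kcal/mol to -1.5 kcal/mol: a change of 0.1 kcal/mol. From 68 reactions of this class 90 pairs were formed and counted: 0.3 kcal/mol is the median size of a difference's change, 3.6 kcal/mol that of a reaction energy's shift; in eight pairs out of ten the change is 0.6 kcal/mol or less; a lower member can be named at B3LYP-D3(BJ)/def2-SVP in 57 pairs: at ωB97M-V/def2-TZVP the same member is lower in 54, the other in none, and the call is too close in 3; this pair was itself counted for the class. In the case of one more pair from this class, take the difference at ωB97M-V/def2-TZVP to be its value at B3LYP-D3(BJ)/def2-SVP: within 0.6 kcal/mol of that value eight times out of ten; the lower member stays the lower in 54 of 57 pairs that can be ranked; single reaction energies are shifted at least twice as much, 3.6 kcal/mol against 0.3 kcal/mol in the median; agreement between the two settings is counted; the accuracy of either level is a separate matter. Held against that rule, this pair's difference changes by 0.1 kcal/mol, within the rule's 0.6 kcal/mol; at B3LYP-D3(BJ)/def2-SVP as at ωB97M-V/def2-TZVP, the lower reaction energy belongs to the ethoxy member.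

How often such an estimate holds was counted on some computed cases of the class; for further cases it may hold less often.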